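Start with what sits on the reacting atoms in `C/[N+:3]([CH2-:2])=[CH:5]/C#N.NC(=O)[CH:9]=[CH2:1]>>C[N:3]1[CH2:2][CH2:1][C@H:9](C(N)=O)[C@H:5]1C#N`. The step drawn here, read from left to right, is a 1,3-dipolar cycloaddition of an azomethine ylide to an alkene. The ylide `[CH2-:2]/[N+:3](C)=[CH:5]\C#N` has three reacting atoms in a row: C2, N3 and C5. C2 is a methylene end that carries the formal negative charge and is bonded to N3 and to nothing else but its two hydrogens. N3 carries the formal positive charge and, beyond its two reacting neighbours, bears one methyl group. C5 is doubly bonded to N3 and holds one hydrogen and a cyano group. On the carbon ends of the ylide, then, the one substituent is the cyano group at C5. The alkene `[CH2:1]=[CH:9]C(N)=O` has two reacting atoms, C1 and C9, joined by a double bond. C1 is a terminal methylene carbon with two hydrogens. C9 holds one hydrogen and a primary amide group, attached through its carbonyl carbon. As drawn, the carbon with the cyano group meets the carbon with the amide group, and the two methylene ends meet each other. Two bonds form in this step, C5-C9 and C2-C1, and the C9-C1 and N3-C5 bonds each drop to a single bond. The product `C[N:3]1[CH2:2][CH2:1][C@H:9](C(N)=O)[C@H:5]1C#N` has a new five-membered ring that holds one nitrogen. N3 is now a neutral ring nitrogen with its methyl group, and C5 and C9 are neighbouring stereocentres as drawn, one bearing the cyano group and the other the amide group. Gas phase, electronic energies, barriers from the complex of the two partners; the geometries come from B3LYP-D3(BJ)/def2-SVP. At B3LYP/def2-SVP the saddle point lies 0.5 kcal/mol below the separated molecules and above the complex to which they first bind, 5.1 kcal/mol below them: the barriers here count from that complex. Keep basis-set superposition in mind: with a double-zeta basis, partners that sit close use each other's basis functions, so the complex and the saddle point both come out a few kcal/mol too low relative to the separated molecules. The barrier of this step: 4.6 kcal/mol at B3LYP/def2-SVP; 3.3 kcal/mol at B3LYP-D3(BJ)/def2-SVP; the move, -1.3 kcal/mol. The class's own record, 308 steps computed alike: a median move of -2.1 kcal/mol, eight of ten from -3.2 kcal/mol to -1.3 kcal/mol: this step lies at the upper edge of that span. A next step of this class computed alike: its barrier at B3LYP/def2-SVP plus the class's median, give or take 1.1 kcal/mol, is what to expect at B3LYP-D3(BJ)/def2-SVP: it held in eight of ten or more of these steps. This step's own sum, 2.5 kcal/mol, misses its barrier at B3LYP-D3(BJ)/def2-SVP by 0.8 kcal/mol: within the allowance; without the median added the miss is 1.3 kcal/mol; this step is one of the 308 steps counted.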